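`CC[N-:9]/[N+:6](C)=[N:2]/C.Cl[C:4]#[CH:5]>>CC[N:9]1[N:6](C)[N:2](C)[C:4](Cl)=[CH:5]1`

`C/[N:2]=[N+:6](\C)[N-:9]C(=O)C(F)(F)F.Cl[C:4]#[CH:5]>>C[N:2]1[N:6](C)[N:9](C(=O)C(F)(F)F)[CH:5]=[C:4]1Cl`

The two reactions drawn here belong to one class: read from left to right, each is a 1,3-dipolar cycloaddition of an azimine to an alkyne.

The two structures differ at one position: the group on N9, an ethyl group in the ethyl member and a trifluoroacetyl group in the trifluoroacetyl member. The rest of the drawing is common to both. The azimine is a chain of three nitrogen atoms, N9, N6 and N2. N9 carries the formal negative charge and the varied group; N6 carries the formal positive charge and a methyl group; N2, joined to N6 by a double bond, carries a methyl group. The partner is chloroacetylene, whose triple bond joins C4, bearing the chlorine, to C5, bearing the hydrogen. In both members N2-C4 and N9-C5 form, and the two ends of the nitrogen chain close onto the two alkyne carbons. No drawn bond breaks: N2-N6 drops to a single bond and C4-C5 drops to a double bond. The varied group stands directly on N9, an atom that gains a bond; it is attached through a methylene carbon in the ethyl member and through a carbonyl carbon bearing a trifluoromethyl group in the trifluoroacetyl member. Each product is a neutral five-membered ring of N9, N6, N2, C4 and C5, with the varied group on N9, methyl groups on N6 and N2, and chlorine on C4.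

No lower barrier is named where the two lie within 1.0 kcal/mol; all barriers here come from one level, B3LYP-D3(BJ)/def2-SVP, in the gas phase; for either member a barrier is the height above the separated molecules; both kinds of energy rest on the geometries computed at B3LYP-D3(BJ)/def2-SVP, and the harmonic frequencies are computed there too; 298.15 K and 1 atm, ideal gas, are the conditions of the free energies; two freely moving molecules have become one body at the saddle point, which trades translation and rotation for vibration, and the free energy counts this trade where the electronic energy does not. The ethyl member's barrier stands at 12.1 kcal/mol and the trifluoroacetyl member's at 6.3 kcal/mol in electronic energy; the trifluoroacetyl member's is the lower by 5.8 kcal/mol. The ethyl member comes to a barrier of 24.4 kcal/mol in free energy, the trifluoroacetyl member to one of 19.0 kcal/mol: the two lie 5.4 kcal/mol apart, and the trifluoroacetyl member has the lower barrier. Between electronic energy and free energy the two barriers move by +12.3 kcal/mol (the ethyl member) and +12.7 kcal/mol (the trifluoroacetyl member); the trifluoroacetyl member's barrier less the ethyl member's makes a gap of -5.8 kcal/mol before the change and of -5.4 kcal/mol after, a move of 0.4 kcal/mol. Taking the counted pairs of the class together, 532 pairs of 359 reactions, the sizes of the moves have these medians: 13.1 kcal/mol for a barrier, 0.5 kcal/mol for a gap; for eight of ten gaps the move is 1.0 kcal/mol or less; counted over the 355 pairs whose gap is called in electronic energy: the same order in free energy in 315, the other order in 1, too close to call in 39; the count holds this pair too. For a further pair of this class, the estimate of the gap in free energy is the gap in electronic energy, to within 1.0 kcal/mol in eight cases of ten; the barriers themselves move at least twice as far: 13.1 kcal/mol in the median against 0.5 kcal/mol; the 1.0 kcal/mol comes from the spread of the gaps' moves and holds nothing of the error of the harmonic treatment. For this pair the gap's move is 0.4 kcal/mol: within the 1.0 kcal/mol of eight in ten; the order of the two holds, with the trifluoroacetyl member the lower in electronic energy as in free energy.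

How often such an estimate holds was counted on some computed cases of the class; for further cases it may hold less often.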